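The bonds to make and break, read off `CO[C:8](=O)[C@@:1]1(C)[CH:2]=[CH:6][C:7](C#N)=[CH:3]1`: C8-C1 breaks, and C8, the carbonyl carbon of the ester group, forms a new bond to a ring carbon next to C1. Note to self on the drawing. The ring has five atoms, all carbon. C1 carries the methyl group and the ester group, so it is the one saturated ring atom. Two ring bonds are drawn double, C2-C6 and C7-C3, and C7 carries the cyano group. C1 has two ring neighbours, C2 and C3, and each of them carries one hydrogen. That gives C8 two places to land. C3 is bonded directly to C7, the carbon with the cyano group; C2 has C6 between itself and C7.

The shift to the remote carbon is drawn as `CO[C:8](=O)[C@@:1]1(C)[CH:2]=[CH:6][C:7](C#N)=[CH:3]1>>CO[C:8](=O)[C@@H:2]1[C:1](C)=[CH:3][C:7](C#N)=[CH:6]1`. Here C8-C2 forms and C8-C1 breaks. C1-C3 rises to a double bond and C6-C7 rises to a double bond, while C2-C6 drops to a single bond and C7-C3 drops to a single bond. C2 ends up as the saturated ring atom, carrying its hydrogen and the ester group, and the methyl group stays on C1.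

The shift towards the group is drawn as `CO[C:8](=O)[C@:1]1(C)[CH:2]=[CH:6][C:7](C#N)=[CH:3]1>>CO[C:8](=O)[C@@H:3]1[C:1](C)=[CH:2][CH:6]=[C:7]1C#N`. The reactant in this drawing is the mirror image of the one drawn above, but either enantiomer can take either path. Here C8-C3 forms and C8-C1 breaks. C1-C2 rises to a double bond and C7-C6 rises to a double bond, while C3-C7 drops to a single bond and C6-C2 drops to a single bond. C3 ends up as the saturated ring atom, carrying its hydrogen and the ester group, and it stays bonded directly to C7 and its cyano group.

The bond orders are of Wiberg's kind, in the IAO basis, at B3LYP-D3(BJ)/def2-SVP. With that in hand, how far has each new bond come at its transition state? How high is each barrier? Where does each reaction energy lie?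

Take the new bond on the remote side: C8-C2 has made 43% of its change in bond order at the transition state of the shift to the remote carbon path. For the new bond beside the carbon with the cyano group, C8-C3 has made 43% of its change in bond order at the transition state of the shift towards the group path. As for where the saddle points stand on their paths, the transition state is central in both paths. Set beside each other, the two paths are about the same in the mean share of their change in bond order that the two forming and breaking bonds have made, the share of its change in bond order that C8-C1 has made and the synchronicity, all at the transition state.

On to the energies: unless the sentence names something else, read every energy as electronic energy at ωB97M-V/def2-TZVP on geometries from B3LYP-D3(BJ)/def2-SVP in the gas phase and every barrier as measured from the reactant at its lowest located minimum. For the barriers of the two shifts, going from the shift towards the group path to the shift to the remote carbon path raises the barrier in electronic energy above the reactant at its lowest located minimum at ωB97M-V/def2-TZVP//B3LYP-D3(BJ)/def2-SVP in the gas phase by 1.9 kcal/mol, from 28.5 kcal/mol to 30.4 kcal/mol. The shift towards the group path is favoured over the shift to the remote carbon path, of the paths computed.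

Now the products, `COC(=O)[C@H]1C=C(C#N)C=C1C` from the shift to the remote carbon and `COC(=O)[C@@H]1C(C)=CC=C1C#N` from the shift towards the group. For their reaction energies, the reaction energy in electronic energy between the reactant and the product, each at its lowest located minimum at ωB97M-V/def2-TZVP//B3LYP-D3(BJ)/def2-SVP in the gas phase on the shift to the remote carbon path, -3.2 kcal/mol, is higher than that on the shift towards the group path, -4.7 kcal/mol.

One more look at the two barriers: the barrier in electronic energy above the reactant at its lowest located minimum at B3LYP-D3(BJ)/def2-SVP in the gas phase on the shift to the remote carbon path, 27.8 kcal/mol, is higher than that on the shift towards the group path, 25.7 kcal/mol.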